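How high is the barrier for this step, and how much does the number change with the level of theory?

Here is the step as drawn: `C[CH:3]=[CH2:6].N[C:1](=O)[O:9]O>>C[CH:3]([O:9]O)[CH2:6][C:1](N)=O`. Two new bonds have to be made, C6-C1 and C3-O9; C1-O9 breaks, and C3-C6 drops to a single bond. Now read the labels on the product. C3 is the carbon that carries the methyl group, and it ends up holding O9 with its second oxygen and hydrogen. C6 is the methylene end, and it ends up holding C1 with the amino group and the carbonyl oxygen. At the saddle point the reacting atoms C1, O9, C3 and C6 form a ring of four atoms.

The saddle point and the minima on both sides were optimised at B3LYP-D3(BJ)/def2-SVP in the gas phase; B3LYP/def2-SVP and ωB97M-V/def2-TZVP are single points on those geometries. That leaves three questions. What does the dispersion term do to the barrier? What does going to ωB97M-V/def2-TZVP do to it? And what height does each level give?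

For everything below, energies are given in electronic energy at B3LYP-D3(BJ)/def2-SVP in the gas phase, unless something else is named, and a barrier is counted from the separated molecules. Begin with the dispersion term. At B3LYP-D3(BJ)/def2-SVP, in electronic energy, the D3(BJ) dispersion term lowers the barrier, counted from the separated molecules, by 5.9 kcal/mol. Next comes another functional with another basis set. Set against B3LYP-D3(BJ)/def2-SVP, ωB97M-V/def2-TZVP//B3LYP-D3(BJ)/def2-SVP raises the barrier, counted from the separated molecules, by 5.5 kcal/mol, both in electronic energy in the gas phase.

And the heights themselves, level by level? On the geometries optimised at B3LYP-D3(BJ)/def2-SVP, the saddle point's and those of the minima on both sides, the barrier in electronic energy above the separated molecules in the gas phase comes to 46.2 kcal/mol at B3LYP-D3(BJ)/def2-SVP, 52.1 kcal/mol at B3LYP/def2-SVP and 51.7 kcal/mol at ωB97M-V/def2-TZVP.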